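Look at this step with me: `Cl[C:6]1=[CH:8]CC[CH:5]=[CH:7]1.COC(=O)[C:9]#[C:2]C(F)(F)F>>COC(=O)[C:9]1=[C:2](C(F)(F)F)[C@H:5]2CC[C@@H:8]1[C:6](Cl)=[CH:7]2`. The forecaster judged the alkyne to be strongly electron-poor, with an ester group on C9 and a trifluoromethyl group on C2. You can read both groups straight off the drawing. And the ring? The forecaster pictured a locked cisoid diene that would pay little conformational penalty. What about the barrier, then? It reasoned that the activated alkyne and the locked diene should keep the barrier down, while the stiffness of an alkyne compared with an alkene should push it up somewhat.

Where do the two ends of the alkyne stand? The forecaster reasoned that the ester would conjugate more effectively than the trifluoromethyl group and that C2 would therefore be the more electrophilic alkyne carbon. The forecaster expected C5-C2 to be the shorter forming bond at the transition state, since the bond to the ester-bearing C9 should lag. A chlorine beside C8 was thought to be too weak to override that bias. Finally, the forecaster reasoned that a strongly exothermic closure should have an early transition state with long forming bonds.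

Now let us turn to the calculation, and begin by naming what you are looking at.

The step drawn here, read from left to right, is a Diels-Alder reaction with an alkyne as the dienophile. Turning an acyl group about its bond to the alkyne carbon can give more than one saddle point, and only one of them is given here, so its barrier is not shown to be the lowest; in a check of twelve reactions of ester and ketone alkynes (b3lyp-d3bj with def2-svp, three starts each, one group turned) two or three were found, the next about as high as the lowest on ten. To fix the names, partner A is `Cl[C:6]1=[CH:8]CC[CH:5]=[CH:7]1`, which bears C5, C6, C7 and C8, and partner B is `COC(=O)[C:9]#[C:2]C(F)(F)F`, which bears C2 and C9. Count the ring of partner A as drawn: six atoms, with the chlorine on C6 and two methylene groups linking C5 and C8 on the other side. From the drawing you can see what has to happen: C8-C9 and C5-C2 form, C8-C6 and C7-C5 drop to single bonds, C6-C7 rises to a double bond, and C9-C2 drops to a double bond. What kind of path is this? The path runs in one stage.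

Start with the frontier orbitals. The calculation places the HOMO of partner A at -6.0 eV at B3LYP-D3(BJ)/def2-SVP and the LUMO of partner B at -2.1 eV at B3LYP-D3(BJ)/def2-SVP. Across the two possible pairings, the gap from the HOMO of partner B to the LUMO of partner A at B3LYP-D3(BJ)/def2-SVP, 7.3 eV, is larger than the gap from the HOMO of partner A to the LUMO of partner B at B3LYP-D3(BJ)/def2-SVP, 4.0 eV.

What does the saddle point look like? Take one forming bond at a time. The optimised structure has C8-C9 measuring 2.47 Å at the transition state, set against C8-C9 measuring 1.52 Å at the product end of the path. The blind forecast of 2.36 Å for C8-C9 at the transition state came out 0.11 Å too short, which counts as a hit. Now the other new bond: here you find C5-C2 measuring 2.18 Å, set against C5-C2 measuring 1.52 Å at the product end of the path. The blind forecast of 2.20 Å for C5-C2 at the transition state came out 0.02 Å too long, which counts as a hit.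

Now bring in the electrons. Charges are IAO charges and bond orders are Wiberg bond orders in the IAO basis, at B3LYP-D3(BJ)/def2-SVP. For the forming bonds, the saddle point carries a bond order of 0.20 for C8-C9 at the transition state and a bond order of 0.32 for C5-C2. Inside the ring you see a bond order of 1.54 for C8-C6, a bond order of 1.49 for C7-C5 and a bond order of 1.29 for C6-C7. The alkyne carbons share a bond order of 2.40 for C9-C2. How far have the new bonds come? C8-C9 has made 20% of its change in bond order, and C5-C2 has made 32% of its change in bond order. The two forming bonds have made 26% of their change in bond order on average. And the position of the saddle point on the path? The blind forecast that the transition state would be early holds: the saddle point is early.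

How much charge has moved by then? Partner A has given up 0.20 e of charge at the transition state, and partner B has taken up 0.20 e of charge at the transition state.

Now for energies: energies are given in electronic energy at ωB97M-V/def2-TZVP//B3LYP-D3(BJ)/def2-SVP in the gas phase and a barrier is counted from the separated molecules, unless something else is named. For the step as a whole, the calculation gives a -62.7 kcal/mol reaction energy in electronic energy between the separate, relaxed molecules of the two sides at ωB97M-V/def2-TZVP//B3LYP-D3(BJ)/def2-SVP in the gas phase. What does it cost to bend the two partners into the shape of the saddle point? The electronic distortion energy of partner A at B3LYP-D3(BJ)/def2-SVP in the gas phase, 15.1 kcal/mol, is larger than that of partner B, 11.3 kcal/mol. Set that cost beside what the partners gain from each other. The 15.1 kcal/mol of electronic energy to distort partner A, the 11.3 kcal/mol of electronic energy to distort partner B and the electronic interaction energy of -21.2 kcal/mol between them add up to the barrier of 5.2 kcal/mol in electronic energy above the separated molecules at B3LYP-D3(BJ)/def2-SVP in the gas phase. How high is the climb, then? The computed answer is a barrier of 12.2 kcal/mol in electronic energy above the separated molecules at ωB97M-V/def2-TZVP//B3LYP-D3(BJ)/def2-SVP in the gas phase. The blind forecast of 17.0 kcal/mol for the barrier in electronic energy above the separated molecules at ωB97M-V/def2-TZVP//B3LYP-D3(BJ)/def2-SVP in the gas phase came out 4.8 kcal/mol too high.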